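`O=[C:9]([N:8]=[N+:2]=[N-:7])[C:5](F)(F)F`

Which of the bonds C5-N8, C5-C9 and N8-N2 are made and which are broken in `O=[C:9]([N:8]=[N+:2]=[N-:7])[C:5](F)(F)F>>[N:7]#[N:2].O=[C:9]=[N:8][C:5](F)(F)F`? As drawn, from left to right, this step is a Curtius rearrangement. C5-N8 is the new bond on the product side; C5-C9 and N8-N2 are gone. The left side is one molecule, trifluoroacetyl azide: C9 is a carbonyl carbon bonded to oxygen, to C5 and to N8, and the azide chain runs N8, N2, N7, with a formal positive charge on N2 and a formal negative charge on N7. C5 carries three fluorines and passes from C9 to N8. The right side holds two molecules. One is dinitrogen, made of N7 and N2, joined by a triple bond. The other is trifluoromethyl isocyanate, in which N8 stands between C5 and C9, the C9-N8 link is a double bond, and C9 also carries a double bond to oxygen.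

Electronic energies in the gas phase are used throughout; both levels are run on one set of geometries, from B3LYP-D3(BJ)/def2-SVP; by reaction energy is meant the difference between the separate, relaxed molecules of the two sides. The reaction energy of this step is -55.3 kcal/mol at B3LYP-D3(BJ)/def2-SVP, -59.6 kcal/mol at B3LYP-D3(BJ)/def2-TZVP; that is a shift of -4.3 kcal/mol. For this class (224 counted steps), the same change of level shifts the reaction energy by -4.8 kcal/mol in the median, by -5.4 kcal/mol to -4.5 kcal/mol in eight of ten; among those counted, this step lies over that span. For a further step in this class, its reaction energy at B3LYP-D3(BJ)/def2-SVP less 4.8 kcal/mol stands for the one at B3LYP-D3(BJ)/def2-TZVP, allowing 0.6 kcal/mol, that span's farthest reach from its median; what the margin covers is the shift's spread among the counted steps, not the error of either level. Worked on this step, -55.3 kcal/mol less 4.8 kcal/mol makes -60.1 kcal/mol; at B3LYP-D3(BJ)/def2-TZVP the calculation gives -59.6 kcal/mol; the difference, 0.5 kcal/mol, is inside the margin; since the margin is the span's longer side, a step beyond the end nearer the median can still lie inside it.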